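A: In `C/[CH:7]=[CH:9]/COC/[CH:3]=[CH:2]/[C:5](F)=[CH2:8]>>C[C@@H:7]1[CH2:8][C:5](F)=[CH:2][C@H:3]2COC[C@H:9]21` two bonds have to be made, C8-C7 and C3-C9.

B: And broken?

A: No bond breaks outright in the drawing. C7-C9 drops to a single bond, C8-C5 drops to a single bond, C2-C3 drops to a single bond, and C5-C2 rises to a double bond.

B: Walk me through the atoms of the open chain.

A: C3, C2, C5 and C8 form a run of four carbons with two double bonds, and the fluorine is on C5. C7 carries the methyl group. C9 is tied back to C3 through a methylene, an oxygen and a second methylene.

B: What does the drawn product contain?

A: Two rings that share one bond, a six-membered ring of carbons holding the fluorine and a five-membered ring holding the oxygen. The shared bond is C3-C9, and the remaining double bond is C5-C2. C7 keeps its methyl group, and C8 ends up as a methylene between C5 and C7.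

B: What name does the step go by?

A: The step drawn here, read from left to right, is an intramolecular Diels-Alder reaction.

B: In what terms do we follow it?

A: The setting, unless another is named: electronic energy, B3LYP-D3(BJ)/def2-SVP, the gas phase, with a barrier measured from the minimum at the reactant end of the path. By bond order is meant the Wiberg bond order in the IAO basis, by charge the IAO charge.

B: C3 and C8 are the two ends of the four-carbon run, C7 and C9 the two carbons they have to reach. How high is the climb?

A: The calculation gives a barrier of 21.4 kcal/mol above the minimum at the reactant end of the path, in electronic energy at B3LYP-D3(BJ)/def2-SVP in the gas phase. Beside it stands a barrier of 26.2 kcal/mol above the minimum at the reactant end of the path, in electronic energy at ωB97M-V/def2-TZVP//B3LYP-D3(BJ)/def2-SVP in the gas phase.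

B: Where does the transition state lie?

A: The transition state comes at 44% of the stretch of the path in which the bonds change. The ring fusion at the transition state is cis.

B: Is that place early or late?

A: Early or late is judged here by the bond orders: on average the two forming bonds have come 35% of their way at the transition state (early under 40%, late over 60%), which makes it early; the place on the way, in per cent of the stretch, is a second measure. The path runs in one stage.

B: Take C8-C7 and C3-C9 on the path. What do they show around the middle of the stretch?

A: For those two bonds, at 50% of the stretch of the path in which the bonds change, the electronic energy at B3LYP-D3(BJ)/def2-SVP in the gas phase is 20.6 kcal/mol above the minimum at the reactant end of the path, with C8-C7 at 2.17 Å (bond order 0.47), C3-C9 at 2.20 Å (0.43).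

B: And C8-C7 and C3-C9 toward the close of the stretch?

A: Then at 96% of that stretch the energy is -19.3 kcal/mol, with C8-C7 at 1.67 Å (bond order 0.93), C3-C9 at 1.73 Å (0.90). From the point at 96% of that stretch the energy has 19.6 kcal/mol yet to fall to the minimum at the product end of the path. The step has a reaction energy that comes to -38.9 kcal/mol between the minima at the two ends of the path, in electronic energy at B3LYP-D3(BJ)/def2-SVP in the gas phase.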